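`C[n:7]1[n:8][n:1][c:5](-c2ccccc2-c2ccccc2F)[n:9]1`

The bonds to settle are C5-N1 and N7-N8, in this reaction: `C[n:7]1[n:8][n:1][c:5](-c2ccccc2-c2ccccc2F)[n:9]1>>C[N-:7][N+:9]#[C:5]c1ccccc1-c1ccccc1F.[N:8]#[N:1]`. As drawn, from left to right, this step is a loss of dinitrogen from a 2-substituted tetrazole to a nitrile imine.

The reactant `C[n:7]1[n:8][n:1][c:5](-c2ccccc2-c2ccccc2F)[n:9]1` is a tetrazole: a five-membered ring of four nitrogens and one carbon, in the order N7, N8, N1, C5, N9. N7 carries a methyl group. C5, the one ring carbon, carries a phenyl ring. That phenyl ring bears a second phenyl ring on the carbon next to its link to C5, and this second ring has a fluorine on the carbon next to the link between the two rings. N8, N1 and N9 carry nothing beyond their ring neighbours. C5-N1 breaks and N7-N8 breaks. Those two breaks leave N8 and N1 as a molecule of their own, `[N:8]#[N:1]`, with N8-N1 a triple bond. The other product is `C[N-:7][N+:9]#[C:5]c1ccccc1-c1ccccc1F`, an open chain: the methyl group on N7, then N9, then C5 with the biaryl attached. N7 bears a formal negative charge and N9 a formal positive charge. C5-N9 is drawn as a triple bond in this product. C5 bears no hydrogen on either side of the arrow.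

The level is B3LYP-D3(BJ)/def2-SVP throughout, and the kind of energy is electronic; a solvent model enters by single points alone, on the geometries optimised in the gas phase; as its zero a barrier has the reactant at its lowest located minimum. For this step a barrier of 42.1 kcal/mol in the gas phase stands beside one of 45.5 kcal/mol in a conductor-like polarizable continuum model of acetonitrile, and the shift is +3.4 kcal/mol. In the class as counted, 274 steps, the same change of medium shifts the barrier by +3.0 kcal/mol in the median, and by +1.0 kcal/mol to +3.6 kcal/mol in eight of ten; this step, itself counted, lies within that span. With a further step of the class in view, the class's rule gives that step's barrier in the conductor-like model of acetonitrile as the one in the gas phase plus 3.0 kcal/mol; the margin on that is 2.0 kcal/mol, the span's greatest distance from the median; that margin is on the change of medium alone; the margin of this class is larger than half of its median shift (2.0 kcal/mol against 3.0 kcal/mol): in eight of ten counted steps the barrier shifts the same way, by +1.0 kcal/mol at one end and +3.6 kcal/mol at the other. Carried out on this step, the rule gives 42.1 kcal/mol plus 3.0 kcal/mol, that is 45.1 kcal/mol; in the conductor-like model of acetonitrile the calculation finds 45.5 kcal/mol; the two lie 0.4 kcal/mol apart, inside the margin; with nothing added the gap would be 3.4 kcal/mol.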